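`COC(=O)C[C:4]#[N+:2][S-:6].c1ccc([C:1]#[CH:8])nc1>>COC(=O)C[c:4]1[n:2][s:6][c:1](-c2ccccn2)[cH:8]1`

`CCC[C:4]#[N+:2][S-:6].c1ccc([C:1]#[CH:8])nc1>>CCC[c:4]1[n:2][s:6][c:1](-c2ccccn2)[cH:8]1`

The two reactions drawn here belong to one class: read from left to right, each is a 1,3-dipolar cycloaddition of a nitrile sulfide to an alkyne.

One group is changed between the two structures, and it stands on C4: the (methoxycarbonyl)methyl member carries there a methylene joined to a methyl ester, the propyl member a straight chain of three carbons. The rest of the two drawings is identical. In each nitrile sulfide, C4, N2 and S6 are bonded in a row, with a triple bond between C4 and N2, a positive charge on N2 and a negative charge on S6. The partner in both members is the same terminal alkyne: C8 carries the hydrogen, and C1 is joined to a pyridine ring at the ring carbon next to the ring nitrogen. Two bonds form in each reaction, C4-C8 and S6-C1, and the drawing shows none that breaks. C4-N2 and C8-C1, each triple in the reactants, end up as bonds of the new ring. The changed group sits directly on C4, one of the atoms that takes a new bond. In the (methoxycarbonyl)methyl member, the ester carbon is one atom out from C4. Each product is an isothiazole, a five-membered ring of three carbons, one nitrogen and one sulfur. In that ring S6 is bonded to N2 and C1, C4 to N2 and C8; the group stays on C4, the pyridine ring on C1, and the hydrogen on C8.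

The geometries come from the gas phase for both media; the numbers compared are electronic energies at B3LYP-D3(BJ)/def2-SVP; gaps of 1.0 kcal/mol or less are left uncalled; a barrier means, for both members, the height above the separated molecules. The (methoxycarbonyl)methyl member comes to a barrier of 3.2 kcal/mol in the gas phase, the propyl member to one of 5.3 kcal/mol; the gap is 2.1 kcal/mol, and the lower barrier is the (methoxycarbonyl)methyl member's. In a conductor-like polarizable continuum model of acetonitrile the calculation gives 7.7 kcal/mol for the (methoxycarbonyl)methyl member and 8.4 kcal/mol for the propyl member; the gap, 0.7 kcal/mol, is too close to call. The barriers move by +4.5 kcal/mol for the (methoxycarbonyl)methyl member and by +3.1 kcal/mol for the propyl member between the gas phase and the conductor-like model of acetonitrile; taken as the propyl member's barrier less the (methoxycarbonyl)methyl member's, the gap is +2.1 kcal/mol in the gas phase and +0.7 kcal/mol in the conductor-like model of acetonitrile, a move of 1.4 kcal/mol. Among 343 counted pairs that 273 reactions of the class form, barriers move by 2.4 kcal/mol in the median, gaps by 0.2 kcal/mol, each taken without its sign; in eight of ten pairs the gap moves by 0.6 kcal/mol at most; of the 116 pairs whose gap is called in the gas phase, the order in the conductor-like model of acetonitrile is the same in 87, the reverse in none and too close to call in 29; this pair is one of those counted. Where a further pair of the class comes in, the gap in the gas phase stands for the gap in the conductor-like model of acetonitrile, give or take 0.6 kcal/mol in eight cases of ten; the barriers themselves move at least twice as far: 2.4 kcal/mol in the median against 0.2 kcal/mol; what is counted is what the change of medium does to a pair's gap, not the error of the continuum model. This pair's gap moves by 1.4 kcal/mol, beyond the allowance of 0.6 kcal/mol; and the order that is called in the gas phase cannot be called in the conductor-like model of acetonitrile.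

How often such an estimate holds was counted on some computed cases of the class; for further cases it may hold less often.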